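The forecaster thought first of the boron atom and of its empty orbital. The step in question is this one: `C=CC[N+:3](=[CH2:2])[O-:4].COB(OC)[CH:6]=[CH2:7]>>C=CC[N:3]1[CH2:2][C@@H:6](B(OC)OC)[CH2:7][O:4]1`. As drawn, from left to right, this step is a 1,3-dipolar cycloaddition of a nitrone to an alkene. Partner A is `C=CC[N+:3](=[CH2:2])[O-:4]`, which bears C2, N3 and O4, and partner B is `[CH2:7]=[CH:6]B(OC)OC`, which bears C6 and C7.

What can be read off the drawing before anything is computed? Boron stands on C6 with its two methoxy groups, and C7 is the terminal methylene carbon of the alkene. In partner A, C2 is a methylene end joined by a double bond to N3, which carries the allyl group and a formal positive charge, while O4 carries the formal negative charge. Two bonds form, C2-C6 and O4-C7, so a ring of five atoms closes through C2, N3, O4, C7 and C6. The drawn double bonds C2-N3 and C6-C7 each drop to a single bond.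

The forecaster reasoned that boron would draw density out of the double bond and leave C7 the more electrophilic end. It expected O4 to be the more nucleophilic end of the dipole, so O4-C7 should be the more advanced contact and C2-C6 should stay longer. The forecaster reasoned that this pairing would help at O4-C7 and that the boron-bearing carbon would cost something at C2-C6, and it judged that those two should set the barrier. Both forming bonds should stand partly made, so the transition state should sit centrally on the path.

Three things now have to be settled: the height of the climb, the length of each contact and the place of the saddle point on the path. Any height needs its terms fixed, and here unless something else is named, barriers are counted from the complex of the two partners and given in electronic energy, in the gas phase, at ωB97M-V/def2-TZVP//B3LYP-D3(BJ)/def2-SVP. Does the path pause anywhere on the way? The path runs in one stage. How high is the climb? The calculation gives a barrier that comes to 11.8 kcal/mol in electronic energy above the complex of the two partners at ωB97M-V/def2-TZVP//B3LYP-D3(BJ)/def2-SVP in the gas phase. The blind forecast of 16.0 kcal/mol for the barrier in electronic energy above the complex of the two partners at ωB97M-V/def2-TZVP//B3LYP-D3(BJ)/def2-SVP in the gas phase came out 4.2 kcal/mol too high. And how do the two ends of the path compare in energy? Next comes a reaction energy of -28.4 kcal/mol in electronic energy between the minima at the two ends of the path at ωB97M-V/def2-TZVP//B3LYP-D3(BJ)/def2-SVP in the gas phase.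

What of the contacts themselves? The optimised saddle point has C2-C6 at 2.24 Å at the transition state. The forecast of 2.25 Å for C2-C6 came out 0.01 Å too long, which counts as a hit. The other contact stands at the same point as O4-C7 at 1.99 Å. The forecast of 2.10 Å for O4-C7 came out 0.11 Å too long, which counts as a hit. For scale, the finished ring has C2-C6 at 1.57 Å at the product end of the path and O4-C7 at 1.44 Å.

Which pairing of frontier orbitals stands closer? The gap from the HOMO of partner B to the LUMO of partner A at B3LYP-D3(BJ)/def2-SVP, 6.6 eV, is larger than the gap from the HOMO of partner A to the LUMO of partner B at B3LYP-D3(BJ)/def2-SVP, 5.4 eV. Is any charge passing between the partners on the way up? A length alone leaves that open, and it leaves open how much bonding is present, so a second measure is needed. For that measure, bond orders are Wiberg bond orders in the IAO basis and charges are IAO charges, at B3LYP-D3(BJ)/def2-SVP. Partner A has given up 0.04 e of charge at the transition state, and partner B has taken up 0.04 e of charge at the transition state.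

How much bond is there at the saddle point? The new contacts carry C2-C6 with a bond order of 0.35 at the transition state and O4-C7 with a bond order of 0.43. Within the partners the same point shows C2-N3 with a bond order of 1.39, C6-C7 with a bond order of 1.45 and N3-O4 with a bond order of 1.19. What remains is the place on the path. C2-C6 has covered 36% of the way to its product bond order, and O4-C7 has covered 43% of the way to its product bond order. On average the two forming bonds stand at 39% of their change in bond order, with a synchronicity of 0.91 at the transition state. The blind forecast that the transition state would be central does not hold: this is an early transition state.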